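`CO[C:11]1=[CH:4][C@@H:6]2[CH:5]=[CH:2][C@@:8]1(C)[C:10](=O)[O:1]2>>CO[c:11]1[c:8](C)[cH:2][cH:5][cH:6][cH:4]1.O=[C:10]=[O:1]`

`CO[C:11]1=[CH:4][C@@H:6]2[O:1][C:10](=O)[C@@:8]1(C(F)(F)F)[CH:2]=[CH:5]2>>O=[C:10]=[O:1].CO[c:11]1[c:8](C(F)(F)F)[cH:2][cH:5][cH:6][cH:4]1`

One class holds both reactions shown: taken from left to right as drawn, either one is a retro-Diels-Alder loss of carbon dioxide from the bicyclic adduct of a 2-pyrone and an alkyne.

A single group separates the two structures: the methyl member has a methyl group on C8 where the trifluoromethyl member has a trifluoromethyl group. In both members the left-hand side holds one bicyclic molecule, in which C8 and C6 are joined by three bridges: C11 and C4, double-bonded to each other, with a methoxy group on C11; C2 and C5, also double-bonded to each other; and C10 and O1, with a carbonyl oxygen on C10. The right-hand side holds two molecules: carbon dioxide, made up of C10, O1 and the carbonyl oxygen, and a benzene ring of C11, C8, C2, C5, C6 and C4. Two bonds break, C8-C10 and C6-O1, and no pair of atoms is bonded on the right-hand side that was not bonded on the left. O1-C10 rises to a double bond. C8-C2, C8-C11, C5-C6 and C6-C4, drawn single on the left-hand side, gain double-bond character as bonds of the benzene ring; C2-C5 and C11-C4, drawn double on the left-hand side, are bonds of that ring as well. The changed group sits on C8 on each side, directly on an atom whose bonds change. On the left-hand side C8 also carries C10; on the right-hand side C8 is a ring atom next to C11 and C2.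

One definition serves both members: right-hand side less left-hand side, taken between the separate, relaxed molecules of the two sides; a difference of 1.0 kcal/mol or less is too close to call; above that, the lower reaction energy is the more negative or less positive one; at neither level is a structure relaxed again: reactants and products stand as optimised at B3LYP-D3(BJ)/def2-SVP; what is compared throughout is the electronic reaction energy in the gas phase. The reaction energies at B3LYP-D3(BJ)/def2-SVP are -46.0 kcal/mol (the methyl member) and -49.0 kcal/mol (the trifluoromethyl member); the difference comes to 3.0 kcal/mol, and the lower value belongs to the trifluoromethyl member. The methyl member's reaction energy at ωB97M-V/def2-TZVP amounts to -41.8 kcal/mol, the trifluoromethyl member's to -45.3 kcal/mol: the trifluoromethyl member is lower in reaction energy by 3.5 kcal/mol. The trifluoromethyl member's reaction energy less the methyl member's equals the energy of an exchange on paper, in which the trifluoromethyl member's reaction runs forwards and the methyl member's backwards. The methyl member's reaction energy shifts by +4.2 kcal/mol between B3LYP-D3(BJ)/def2-SVP and ωB97M-V/def2-TZVP; the trifluoromethyl member's shifts by +3.7 kcal/mol; the difference between the two changes by 0.5 kcal/mol, from -3.0 kcal/mol to -3.5 kcal/mol. From 245 reactions of this class 326 pairs were formed and counted: the median shift of a reaction energy is 3.7 kcal/mol in size, the median change of a difference 0.3 kcal/mol; eight in ten differences change by 0.6 kcal/mol or less; a lower member can be named at B3LYP-D3(BJ)/def2-SVP in 247 pairs: at ωB97M-V/def2-TZVP the same member is lower in 227, the other in none, and the call is too close in 20; this pair is part of that count. Given a further pair from this class, the difference at B3LYP-D3(BJ)/def2-SVP serves as the estimate at ωB97M-V/def2-TZVP, to within 0.6 kcal/mol eight times out of ten; in 227 of the 247 ranked pairs the lower member stays the same; one reaction energy alone shifts by 3.7 kcal/mol in the median, at least double the 0.3 kcal/mol of a difference; whether either level is right in itself, these counts do not say. Held against that rule, this pair's difference changes by 0.5 kcal/mol, within the rule's 0.6 kcal/mol; and the trifluoromethyl member keeps the lower reaction energy from B3LYP-D3(BJ)/def2-SVP to ωB97M-V/def2-TZVP.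

How often such an estimate holds was counted on some computed cases of the class; for further cases it may hold less often.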